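Student: When somebody quotes the barrier for this loss of carbon dioxide, which number do they mean?

Tutor: Let us begin with the drawing, `CC(=O)N(C)[C:4]1=[CH:8][CH2:5][C:2](=O)[O:9][CH2:7]1`. It is a six-membered ring that holds an ester group. C4 carries an amide nitrogen, which bears a methyl group and an acetyl group. C4 is double-bonded to C8 and single-bonded to the methylene C7, which is joined to the ring oxygen O9. On the other side, the methylene C5 links C8 to the carbonyl carbon C2. To reach `[CH2:5]=[CH:8][C:4](=[CH2:7])N(C)C(C)=O` and `O=[C:2]=[O:9]`, C5-C2 breaks and C7-O9 breaks. C5-C8 rises to a double bond, C4-C7 rises to a double bond, O9-C2 rises to a double bond, and C8-C4 drops to a single bond.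

The forecaster reasoned that two sigma bonds have to stretch before the new pi bonds pay anything back, so the climb should be steep. It reasoned that the nitrogen on C4 would ease the climb as a donor, and that the acetyl group would weaken this help. For the reaction energy, the forecaster expected the stability of carbon dioxide to make the step release energy.

Now a convention is needed: the level is ωB97M-V/def2-TZVP//B3LYP-D3(BJ)/def2-SVP in the gas phase and the energies are given in electronic energy, unless something else is named; a barrier is counted from the reactant at its lowest located minimum. For the saddle point the calculation gives a barrier in electronic energy above the reactant at its lowest located minimum at ωB97M-V/def2-TZVP//B3LYP-D3(BJ)/def2-SVP in the gas phase that comes to 48.1 kcal/mol. On the height of the climb, the blind forecast of 42.0 kcal/mol for the barrier in electronic energy above the reactant at its lowest located minimum at ωB97M-V/def2-TZVP//B3LYP-D3(BJ)/def2-SVP in the gas phase was 6.1 kcal/mol too low. The blind forecast of -12.0 kcal/mol for the reaction energy in electronic energy between the separate, relaxed molecules of the two sides at ωB97M-V/def2-TZVP//B3LYP-D3(BJ)/def2-SVP in the gas phase was 13.5 kcal/mol too low.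

The kind of energy comes next. Going from electronic energy to electronic energy with zero-point energy at B3LYP-D3(BJ)/def2-SVP in the gas phase lowers the barrier, counted from the reactant at its lowest located minimum, by 3.3 kcal/mol. With thermal terms, going from electronic energy to enthalpy at B3LYP-D3(BJ)/def2-SVP in the gas phase lowers the barrier, counted from the reactant at its lowest located minimum, by 2.8 kcal/mol. The free energy of activation is the free energy of the saddle point minus that of the reactant, with thermal and entropy terms included at a chosen temperature and standard state. In its harmonic form one finds a barrier in free energy (harmonic, 1 atm) above the reactant at its lowest located minimum at ωB97M-V/def2-TZVP//B3LYP-D3(BJ)/def2-SVP in the gas phase that comes to 43.7 kcal/mol. Treating the low modes differently leaves a barrier in free energy (low modes after Grimme, 1 M) above the reactant at its lowest located minimum at ωB97M-V/def2-TZVP//B3LYP-D3(BJ)/def2-SVP in the gas phase that comes to 44.1 kcal/mol.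

Last, the level of theory: with the saddle point and the minima on both sides kept as optimised at B3LYP-D3(BJ)/def2-SVP, the barrier in electronic energy above the reactant at its lowest located minimum in the gas phase comes to 42.2 kcal/mol at B3LYP-D3(BJ)/def2-SVP, 51.8 kcal/mol at M06-2X/6-31G(d), 50.1 kcal/mol at M06-2X/def2-TZVP, 47.5 kcal/mol at PBE0-D3(BJ)/def2-SVP and 48.1 kcal/mol at ωB97M-V/def2-TZVP.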